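Which bonds have to be made and broken? We write the step on the board, `FC(F)(F)O[C:1](/[CH:7]=[CH:5]/COC[CH:8]=[CH2:2])=[CH2:6]>>FC(F)(F)O[C:1]1=[CH:7][C@@H:5]2COC[C@H:8]2[CH2:2][CH2:6]1`, and read off two new bonds, C5-C8 and C6-C2. Nothing in the drawing is cut outright; the remaining changes are a shuffling of double bonds. C7-C1 rises to a double bond, while C5-C7, C1-C6 and C8-C2 each drop to a single bond.

Let us walk along the chain of the reactant. C6 is a methylene end on C1, and C1 also carries the trifluoromethoxy group. C1 is joined to C7, and C7 is double-bonded to C5. From C5 a tether of a methylene, an oxygen and a methylene runs to C8, and C8 and C2 make up the remaining double bond. Counting around the drawn product, we find that C1, C7, C5, C8, C2 and C6 form a six-membered ring. C5 and C8 also belong to a five-membered ring with the oxygen and the two methylene carbons of the tether.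

The step drawn here, read from left to right, is an intramolecular Diels-Alder reaction.

The saddle point on this path has its ring fusion trans. It and the minima on both sides were optimised at B3LYP-D3(BJ)/def2-SVP, and every other level we use is a single point on those geometries. What barrier does the geometry's own level give? What do the other levels give for this same saddle point, and how far does each number stand from the geometry's own?

Here the level is B3LYP-D3(BJ)/def2-SVP in the gas phase, energies are told in electronic energy and a barrier is measured from the reactant at its lowest located minimum, save where something else is named. For the climb from `C=CCOC/C=C/C(=C)OC(F)(F)F` to the saddle point, with the saddle point and the minima on both sides kept as optimised at B3LYP-D3(BJ)/def2-SVP, the barrier in electronic energy above the reactant at its lowest located minimum in the gas phase comes to 23.4 kcal/mol at B3LYP-D3(BJ)/def2-SVP, 22.1 kcal/mol at B3LYP-D3(BJ)/6-31G(d), 25.2 kcal/mol at M06-2X/6-31G(d), 27.9 kcal/mol at M06-2X/def2-TZVP, 22.2 kcal/mol at PBE0-D3(BJ)/def2-TZVP and 28.4 kcal/mol at ωB97X-D/def2-TZVP.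

Now we turn to the other end of the path, the product `FC(F)(F)OC1=C[C@@H]2COC[C@H]2CC1`. What does each level give for the whole step? We begin with a -33.9 kcal/mol reaction energy at B3LYP-D3(BJ)/def2-SVP in the gas phase, in electronic energy, between the reactant and the product, each at its lowest located minimum, and beside it we write a -34.9 kcal/mol reaction energy at B3LYP-D3(BJ)/6-31G(d)//B3LYP-D3(BJ)/def2-SVP in the gas phase, in electronic energy, between the reactant and the product, each at its lowest located minimum. Then come a -39.8 kcal/mol reaction energy at M06-2X/6-31G(d)//B3LYP-D3(BJ)/def2-SVP in the gas phase, in electronic energy, between the reactant and the product, each at its lowest located minimum and a -33.9 kcal/mol reaction energy at M06-2X/def2-TZVP//B3LYP-D3(BJ)/def2-SVP in the gas phase, in electronic energy, between the reactant and the product, each at its lowest located minimum. The board ends with a -40.4 kcal/mol reaction energy at PBE0-D3(BJ)/def2-TZVP//B3LYP-D3(BJ)/def2-SVP in the gas phase, in electronic energy, between the reactant and the product, each at its lowest located minimum and a -37.0 kcal/mol reaction energy at ωB97X-D/def2-TZVP//B3LYP-D3(BJ)/def2-SVP in the gas phase, in electronic energy, between the reactant and the product, each at its lowest located minimum.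

Back to the barrier: how far does each single point stand from the geometry's own number? We take the levels one at a time. In the calculation, going from B3LYP-D3(BJ)/def2-SVP to B3LYP-D3(BJ)/6-31G(d)//B3LYP-D3(BJ)/def2-SVP, in electronic energy in the gas phase, lowers the barrier, counted from the reactant at its lowest located minimum, by 1.3 kcal/mol. Next, going from B3LYP-D3(BJ)/def2-SVP to M06-2X/6-31G(d)//B3LYP-D3(BJ)/def2-SVP, in electronic energy in the gas phase, raises the barrier, counted from the reactant at its lowest located minimum, by 1.8 kcal/mol. Then going from B3LYP-D3(BJ)/def2-SVP to M06-2X/def2-TZVP//B3LYP-D3(BJ)/def2-SVP, in electronic energy in the gas phase, raises the barrier, counted from the reactant at its lowest located minimum, by 4.5 kcal/mol. The next line on the board is this: going from B3LYP-D3(BJ)/def2-SVP to PBE0-D3(BJ)/def2-TZVP//B3LYP-D3(BJ)/def2-SVP, in electronic energy in the gas phase, lowers the barrier, counted from the reactant at its lowest located minimum, by 1.2 kcal/mol. Finally, going from B3LYP-D3(BJ)/def2-SVP to ωB97X-D/def2-TZVP//B3LYP-D3(BJ)/def2-SVP, in electronic energy in the gas phase, raises the barrier, counted from the reactant at its lowest located minimum, by 5.0 kcal/mol.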